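The bonds that have to be made and broken can be read from `C[SiH:3](C)[CH2:2][C:7](c1ccccc1)=[O:9]>>C[SiH:3](C)[O:9][C:7](c1ccccc1)=[CH2:2]`: Si3-O9 has to be made, and Si3-C2 has to be broken. As drawn, from left to right, this step is a 1,3-shift of a silyl group from carbon to oxygen. The reactant is a phenyl ketone with a dimethylsilyl group on the carbon next to the carbonyl. Its reacting atoms make up the chain Si3, C2, C7, O9. Si3 carries two methyl groups and one hydrogen, and its fourth bond goes to C2. C2 is a methylene carbon: besides its two hydrogens it is bonded to Si3 and to C7. C7 is the carbonyl carbon, and it bears the phenyl ring, a single bond to C2 and a double bond to O9. O9 is bonded to C7 alone. The drawing holds no formal charge, and the carbon-oxygen double bond is the one multiple bond outside the phenyl ring. Four bonds take part in the step. Si3-O9 forms between the silicon and the carbonyl oxygen, and Si3-C2 breaks. C2-C7 rises to a double bond, and C7-O9 drops to a single bond. The methyl groups and the hydrogen on Si3 stay where they are drawn, as do the two hydrogens on C2 and the phenyl ring on C7. The product is a silyl enol ether, an isomer of the reactant: O9 now bears Si3 and C7, and C2 is a terminal methylene end, double-bonded to C7. The geometries come from B3LYP-D3(BJ)/def2-SVP; the barriers, electronic energies in the gas phase, count from the reactant at its lowest located minimum. 31.9 kcal/mol at B3LYP-D3(BJ)/def2-SVP, 30.1 kcal/mol at B3LYP-D3(BJ)/def2-TZVP: this step's barrier moves by -1.8 kcal/mol between the two. In its class, 118 steps computed alike, the same change comes to -1.6 kcal/mol in the median and to between -2.1 kcal/mol and -1.2 kcal/mol in eight of ten: this step lies inside that span. Add the class's median to a barrier at B3LYP-D3(BJ)/def2-SVP: in eight of ten or more of these steps the sum lay within 0.5 kcal/mol of the barrier at B3LYP-D3(BJ)/def2-TZVP; on a next step of the class allow for as much. For this step too the sum came within the allowance: 30.3 kcal/mol, 0.2 kcal/mol from its barrier at B3LYP-D3(BJ)/def2-TZVP; with nothing added the two barriers lie 1.8 kcal/mol apart; this step is itself among the 118 steps counted.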